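The reactant `C/[C:5](N)=[C:6](/N)[CH2:2][CH:4]=O` carries a tetrasubstituted double bond between C5 and C6. C5 bears a methyl group and an amino group. C6 bears a second amino group and the methylene carbon C2, and C2 is in turn bonded to the formyl carbon C4. Two rearrangements of this skeleton are on hand, and both give a single molecule.

In channel 1, written `C/[C:5](N)=[C:6](/N)[CH2:2][CH:4]=O>>C[C:5]1(N)[C:6](N)([CH:4]=O)[CH2:2]1`, C2-C4 breaks, C6-C4 forms and C2-C5 forms, while C6-C5 drops to a single bond. The product `C[C:5]1(N)[CH2:2][C:6]1(N)[CH:4]=O` is a three-membered ring made of C2, C5 and C6, with the formyl group now on C6. In channel 2, written `C/[C:5](N)=[C:6](/N)[CH2:2][CH:4]=O>>C[C@:5](N)([CH:4]=O)[C:6](N)=[CH2:2]`, C2-C4 breaks as well, and C5-C4 forms. There C6-C5 drops to a single bond and C2-C6 rises to a double bond. The product `[CH2:2]=[C:6](N)[C@@:5](C)(N)[CH:4]=O` is open-chain, with the formyl group on C5 and a terminal methylene group at C2. In either channel the reacting atoms make up a ring of four atoms at the saddle point.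

From the structures alone, the forecaster pictured the formyl carbon as an electrophilic fragment that would be picked up again by the double bond. The forecaster reasoned that the two amino groups and the methyl group should stabilise positive charge on the alkene carbons in channel 2. It reasoned that channel 1 would have to organise two new bonds at opposite ends of the alkene and would make poorer use of that stabilisation. The forecaster also expected the closure of the small ring to carry a cost of its own. The forecaster judged that channel 2 would have the lower barrier, and it guessed a definite gap between the two.

For the saddle points themselves, charges are IAO charges and bond orders are Wiberg bond orders in the IAO basis, at B3LYP-D3(BJ)/def2-SVP on the data set's geometries. In channel 1 the calculation gives three shares: C6-C4 stands at 80% of its change in bond order at the transition state of channel 1, C2-C5 stands at 43% of its change in bond order, and C2-C4 stands at 15% of its change in bond order. On the two new bonds of that channel, at the transition state of channel 1, C6-C4 is further along than C2-C5. In channel 2 the calculation finds that C5-C4 stands at 63% of its change in bond order at the transition state of channel 2, and C2-C4 stands at 37% of its change in bond order. On the position of the saddle points between the two sides, the transition state is central in both channels.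

Now the energies, for which energies are given in electronic energy at B3LYP-D3/TZVP in the gas phase, unless something else is named, and a barrier is counted from the reactant as the data set optimised it on its own. The energies are the RGD1 data set's own, at B3LYP-D3/TZVP; the set assigned each saddle point to its reaction with a trained classifier and reports no path followed from any of them at a DFT level; bond orders and charges are ours, at B3LYP-D3(BJ)/def2-SVP on the data set's geometries. On the two barriers: the blind forecast that channel 2 would have the lower barrier holds: the barrier in electronic energy at B3LYP-D3/TZVP in the gas phase (above the reactant as the data set optimised it on its own) on channel 1, 62.0 kcal/mol, is higher than that on channel 2, 45.0 kcal/mol. According to the calculation, the barrier in electronic energy at B3LYP-D3/TZVP in the gas phase (above the reactant as the data set optimised it on its own) of channel 2 lies 17.0 kcal/mol below that of channel 1. On that count channel 2 is favoured over channel 1, of the channels that the data set holds from this reactant. On the size of the gap: the blind forecast of 12.0 kcal/mol for the gap by which channel 2 would lie below the other, both barriers taken in electronic energy at B3LYP-D3/TZVP in the gas phase (above the reactant as the data set optimised it on its own), came out 5.0 kcal/mol too small. For the two product sides the calculation gives that the reaction energy in electronic energy at B3LYP-D3/TZVP in the gas phase (between the molecules of the two sides, each as the data set optimised it on its own) on channel 2, 2.9 kcal/mol, is lower than that on channel 1, 10.7 kcal/mol.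

What sets the two saddle points apart in their charges? The formyl carbon appears in the calculation as C4 with a charge of 0.16 e at the transition state of channel 1 and as C4 with a charge of 0.21 e at the transition state of channel 2. The methylene carbon appears as C2 with a charge of -0.25 e at the transition state of channel 1 and as C2 with a charge of -0.38 e at the transition state of channel 2. At the alkene carbon that bears the methyl group, the charge on C5 at the transition state of channel 2, 0.04 e, is more negative than that at the transition state of channel 1, 0.18 e. Does the charge on C5 go along with the barrier here? In this pair the lower barrier in electronic energy at B3LYP-D3/TZVP in the gas phase goes with the less positive charge on C5 at the transition state.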